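`N[C:8]1([C:4]2(O)C[CH:1]2[CH3:9])C[NH:6]1`

The bonds that change in this rearrangement lie on a ring of six atoms: N6, H9, C9, C1, C4 and C8. In the reactant `N[C:8]1([C:4]2(O)C[CH:1]2[CH3:9])C[NH:6]1` this ring is open at one place, between N6 and H9. C8 is a member of an aziridine, where it is bonded to N6, and it carries an amino group. C4 is a member of a cyclopropane, where it is bonded to C1, and it carries a hydroxyl group. C1 bears the methyl group whose carbon is C9, and H9 is one of the hydrogens on C9.

The product `N/[C:8](C[NH2:6])=[C:4](\O)C[CH:1]=[CH2:9]` has neither small ring. Reading the two structures against each other gives the list of events. N6-C8 breaks, which opens the aziridine. C1-C4 breaks, which opens the cyclopropane. C9-H9 breaks and N6-H9 forms, so the hydrogen passes from the methyl carbon to the nitrogen. C1-C9 rises to a double bond, and C4-C8 rises to a double bond, leaving a terminal alkene at one end and an alkene with amino and hydroxyl groups at the other.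

The drawings leave several matters open. Do the two rings open at one time or in sequence? Where in that sequence does the hydrogen move? Where on the path does the transition state lie, and how high is it?

Two conventions are needed for what follows. Throughout, by bond order is meant the Wiberg bond order in the IAO basis, by charge the IAO charge. For the energies, barriers are counted from the minimum at the reactant end of the path; unless something else is named they are given in electronic energy, in the gas phase, at B3LYP-D3(BJ)/def2-SVP.

The place to begin is the reactant end of the path, with attention to the aziridine bond and to the distance from H9 to the nitrogen: 2% into the stretch of the path in which the bonds change, the electronic energy at B3LYP-D3(BJ)/def2-SVP in the gas phase stands at 9.9 kcal/mol above the minimum at the reactant end of the path; N6-H9 is 2.02 Å long (bond order 0.04), C9-H9 is 1.10 Å long (0.91), C1-C4 is 1.51 Å long (0.95), N6-C8 is 1.66 Å long (0.82).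

The sequence of the two ring openings is settled by the computed path, on which along the path C1-C4 lags behind N6-C8. For the hydrogen, along the path N6-H9 lags behind N6-C8. The remaining changes are then the question, and here along the path C9-H9 and N6-H9 change together, while along the path C9-H9 and C1-C4 change together. On the form of the profile, the path runs in one stage.

As to the location of the saddle point, the transition state comes at 70% of the stretch of the path in which the bonds change. The calculation assigns it a barrier in electronic energy above the minimum at the reactant end of the path at B3LYP-D3(BJ)/def2-SVP in the gas phase that comes to 39.1 kcal/mol. A single-point evaluation on the same geometries returns a barrier in electronic energy above the minimum at the reactant end of the path at ωB97M-V/def2-TZVP//B3LYP-D3(BJ)/def2-SVP in the gas phase that comes to 50.4 kcal/mol.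

What remains to inspect is the position of H9 between C9 and N6, and the state of the cyclopropane bond, on the product side of the saddle point: 75% into the stretch of the path in which the bonds change, the electronic energy at B3LYP-D3(BJ)/def2-SVP in the gas phase stands at 34.0 kcal/mol above the minimum at the reactant end of the path; N6-H9 is 1.25 Å long (bond order 0.60), C9-H9 is 1.48 Å long (0.32), C1-C4 is 1.84 Å long (0.42), N6-C8 is 2.35 Å long (0.14).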